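`O=[S:3]1(=O)[CH2:4][CH:7]=[CH:8][CH:2]=[C:10](c2ncco2)[CH2:5]1`

Two methylene carbons, C4 and C5, flank the sulfonyl sulfur S3 in the seven-membered ring of the reactant: `O=[S:3]1(=O)[CH2:4][CH:7]=[CH:8][CH:2]=[C:10](c2ncco2)[CH2:5]1>>O=[S:3]=O.c1coc([C:10](/[CH:2]=[CH:8]\[CH:7]=[CH2:4])=[CH2:5])n1`. As drawn, from left to right, this step is a cheletropic loss of sulfur dioxide from a 2,7-dihydrothiepine 1,1-dioxide to a hexa-1,3,5-triene whose middle double bond is cis along the chain. Beyond its two oxygens, S3 bears only these two carbons. On one side C4 is joined to C7, which carries a double bond to C8; on the other C5 is joined to C10, which carries a double bond to C2, and a single bond links C8 and C2. C10 is the one ring carbon with a group other than hydrogen: it holds an oxazole ring through the carbon between that ring's nitrogen and oxygen, and this group therefore stands on the neighbour of the reacting carbon C5, while the neighbour of C4, namely C7, bears hydrogen. The bonds C4-S3 and C5-S3 break, and S3 departs with its two oxygens as sulfur dioxide. The seven-membered ring opens to a chain with C4 and C5 as its methylene ends: C4-C7, C8-C2 and C10-C5 rise to double bonds, and C7-C8 and C2-C10 drop to single bonds. On geometries from B3LYP-D3(BJ)/def2-SVP throughout: electronic energies in the gas phase, with barriers from the reactant at its lowest located minimum. +17.0 kcal/mol: by so much this step's barrier moves from B3LYP-D3(BJ)/def2-SVP, 20.3 kcal/mol, to ωB97M-V/def2-TZVP, 37.3 kcal/mol. The moves of 137 steps computed alike in its class have the median +16.9 kcal/mol; between +16.2 kcal/mol and +17.3 kcal/mol fall eight of ten moves: this step lies inside that span. What carries over to a next step computed alike is the barrier at B3LYP-D3(BJ)/def2-SVP plus the class's median, with an allowance of 0.7 kcal/mol, as an estimate of the barrier at ωB97M-V/def2-TZVP: eight of ten or more of the steps counted came within the allowance. With nothing added this step's barriers at B3LYP-D3(BJ)/def2-SVP and at ωB97M-V/def2-TZVP lie 17.0 kcal/mol apart; after the median is added the sum, 37.2 kcal/mol, stands 0.1 kcal/mol away, within the allowance. This step belongs to the 137 steps counted.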